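How high is the barrier to turning the aryl ring in this molecule? Start with the drawing: `O=[c:2]1n(-c2ccccc2)c2ccc(Cl)[cH:9][c:7]2[c:4](-[c:3]2[cH:10]ccc[c:13]2[Cl:5])[c:12]1[CH2:11][CH2:8]O`

The calculation used OrbMol v2, a neural network potential. The moving part is C4-C3, the bond from the quinolinone to the chlorophenyl ring. No bond forms or breaks: this is a turn about the bond between two aromatic rings, through the plane. Next to the axis, C12 bears a methylene carbon, C7 belongs to a fused ring, C13 bears a chlorine and C10 bears a hydrogen. The quinolinone also carries a carbonyl at C2, a phenyl group on its nitrogen and a chlorine on its benzene ring, and the chain on C12 runs through C11 and C8 to a hydroxyl group.

The forecaster, given only the drawing and the motion, began with the resting shape: heavy groups stood on the flanks of the axis, conjugation could not compete, and the rings ought to sit almost perpendicular, pushed a little off square by the unsymmetrical flanks and perhaps by a weak contact between side chain and chlorine. It took the stated passage for the easier crossing, with the chlorine meeting only the peri hydrogen H9 while H10 met the methylene C11. Even so, it judged both contacts severe: the fused ring holds H9 rigidly, though the methylene can rotate its hydrogens away and the chain can swing aside. It pictured the transition state relieving the load by bending C4-C3, splaying the angles and puckering the rings. Likening the case to a trisubstituted biaryl with a buttressed peri position, it settled on a high barrier, though short of the fully substituted case.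

Read electronic energy, gas phase, counted from the start, unless said otherwise. The calculation finds a saddle point 38.3 kcal/mol above the start in electronic energy and gives a free energy barrier of 39.6 kcal/mol (298 K, Grimme). Only one starting conformer was followed. On the barrier the forecaster said 24.0 kcal/mol, which is 14.3 kcal/mol too low. Start and end differ by 0.1 kcal/mol in electronic energy and count as level. Counted in free energy, end minus start is 0.0 kcal/mol.

Now follow the rings through the turn. At the saddle point C12 faces C10 and C7 faces C13. A second flat form, C12 beside C13, was left out. The twist of one ring against the other reads 17° at the saddle point, against about 80° before the turn and about 80° after the turn. For the twist at the start the guess was 85°, about 5° too wide. The torsion angle C12-C4-C3-C13 is 169° at the saddle point. Next, read the contacts on each edge. On the edge where C12 faces C10, the closest contact at the saddle point is H11···H10 at 1.89 Å. At the saddle point, where C7 meets C13, H9···Cl5 is down to 2.45 Å. The angle C12-C4-C3 stays at 121° throughout. Last, look at the side chain. C12-C11 turns as well on the way, and at the saddle point the torsion C2-C12-C11-C8 comes to 148°. The potential learned from ωB97M-V/def2-TZVPD.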